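`CC[O:3][C:1]1(CCOC)[N:8]=[N:9]1>>CC[O:3][C:1]CCOC.[N:8]#[N:9]`

`CC[O:3][C:1]1(CC(C)(C)C)[N:8]=[N:9]1>>CC[O:3][C:1]CC(C)(C)C.[N:8]#[N:9]`

The two reactions shown share their class: either one, taken from left to right as drawn, is a loss of dinitrogen from a diazirine to a carbene.

The single change between the two structures is one group: the methoxymethyl member has a methoxymethyl group where the tert-butyl member has a tert-butyl group. On the left-hand side of each reaction stands one molecule, a diazirine: a three-membered ring of C1, N8 and N9, with N8 and N9 joined by a double bond. C1 also bears an ethoxy group through O3 and a methylene carbon. On the right-hand side stand two molecules, a carbene and dinitrogen. The carbene centre is C1, with two bonds, one to O3 and one to the methylene carbon; the dinitrogen consists of N8 and N9. In both members C1-N8 and C1-N9 are lost, and the ring with them. The right-hand side has a triple bond between N8 and N9 where the left-hand side has a double bond. The changed group is bonded to the methylene carbon on both sides. It sits further off: the methylene carbon stands next to C1, an atom whose bonds change, and the group stands one atom beyond it, two bonds from C1.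

Two reaction energies within 1.0 kcal/mol of each other are too close to call; otherwise the more negative one is named as the lower; the structures of reactants and products were optimised once, at B3LYP-D3(BJ)/def2-SVP, and both levels use them; either member's reaction energy is a difference between the separate, relaxed molecules of the two sides: right-hand side less left-hand side; neither the kind of energy nor the medium changes: each number is an electronic reaction energy in the gas phase.

Taken at B3LYP-D3(BJ)/def2-SVP, the reaction energy is 4.7 kcal/mol in the methoxymethyl member's case and 3.9 kcal/mol in the tert-butyl member's; the two differ by 0.8 kcal/mol: too close to call.

For the reaction energy at ωB97M-V/def2-TZVP the calculation returns -0.5 kcal/mol for the methoxymethyl member and -2.6 kcal/mol for the tert-butyl member, so that the tert-butyl member lies 2.1 kcal/mol lower.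

Run the tert-butyl member's reaction forwards and the methoxymethyl member's backwards, on paper: the energy of that exchange is the tert-butyl member's reaction energy less the methoxymethyl member's.

From B3LYP-D3(BJ)/def2-SVP to ωB97M-V/def2-TZVP, -5.2 kcal/mol is the shift of the methoxymethyl member's reaction energy and -6.5 kcal/mol that of the tert-butyl member's; the difference was -0.8 kcal/mol and becomes -2.1 kcal/mol: a change of 1.3 kcal/mol.

In this class, where 102 pairs of 78 reactions are counted, this change of level shifts a reaction energy by 6.2 kcal/mol and the difference within a pair by 0.4 kcal/mol, median sizes; in eight pairs out of ten the difference changes by at most 0.9 kcal/mol; of 64 pairs with a lower member at B3LYP-D3(BJ)/def2-SVP, that member is still the lower at ωB97M-V/def2-TZVP in 55, the other one in none, and the call is too close in 9; the pairs counted for the class include this pair.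

Given a further pair from this class, no correction is applied: the difference at B3LYP-D3(BJ)/def2-SVP is taken over at ωB97M-V/def2-TZVP, and eight times out of ten that misses by 0.9 kcal/mol or less; of the 64 ranked pairs the ranking survives in 55; one reaction energy alone shifts by 6.2 kcal/mol in the median, at least double the 0.4 kcal/mol of a difference; the counts compare one setting with the other and give no verdict on either level.

The rule, applied to this pair, misses by 1.3 kcal/mol, outside the 0.9 kcal/mol allowed; the call is too close at B3LYP-D3(BJ)/def2-SVP; at ωB97M-V/def2-TZVP the lower reaction energy belongs to the tert-butyl member.

How often such an estimate holds was counted on some computed cases of the class; for further cases it may hold less often.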